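On seeing the two structures, the forecaster thought of an insertion into the small ring. The reaction is `O=[C:6]=[N:3]O.O=[c:4]1[nH][c:1]1=O>>O=[C:6]1[N:3](O)[C:1](=O)N[C:4]1=O`, and partner A is `O=[C:6]=[N:3]O`, which bears N3 and C6, and partner B is `O=[c:4]1[nH][c:1]1=O`, which bears C1 and C4. As drawn, partner B is a ring of three atoms in which C1 and C4 each carry a carbonyl oxygen and are bridged by a nitrogen that bears hydrogen. In partner A the nitrogen N3 bears a hydroxyl group and is joined to C6. The product `O=[C:4]1N[C:1](=O)[N:3](O)[C:6]1=O` is a ring of five atoms. To reach it, C4-C6 forms, N3-C1 forms and C4-C1 breaks.

The forecaster reasoned that N3 would use its lone pair to approach the carbonyl carbon C1, as an amine would approach an acyl group. It reasoned that the electrons of C4-C1 would then shift toward C4, and that C4 would in turn attack C6. The forecaster therefore expected a short N3-C1 contact at the saddle point and a longer C4-C6 contact. For the barrier, the forecaster argued that the opening of the small ring and the electrophilic character of both carbonyl carbons should make the climb easier. It thought that the loss of the ring's symmetry and the bending of partner A should make it harder. The forecaster reasoned that a strongly exothermic reaction would keep the transition state from being late, and it guessed a central position.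

The optimised saddle point, in which the reacting atoms make up a ring of four, has a single imaginary frequency of 584i cm-1. Its geometry can be taken bond by bond. The contact between the two carbon atoms appears as C4-C6 at 2.63 Å at the transition state. The forecast of 2.35 Å for C4-C6 is 0.28 Å shorter than the calculated value. The bond from nitrogen to the ring carbon stands as N3-C1 at 1.53 Å. For this second distance, the forecast of 1.90 Å for N3-C1 is 0.37 Å longer than the calculated value. The bond of the small ring that has to open is found as C4-C1 at 1.64 Å, against C4-C1 at 1.48 Å at the reactant end of the path.

How far each bond has come is a matter of bond orders; the bond orders are of Wiberg's kind, in the IAO basis and the charges are IAO charges, at B3LYP-D3(BJ)/def2-SVP. By that count N3-C1 has covered 72% of the way to its product bond order at the transition state, while C4-C6 has covered 8% of the way to its product bond order. For the ring bond, C4-C1 has covered 28% of the way to its product bond order. On average the three forming and breaking bonds stand at 36% of their change in bond order. On where the saddle point lies along the path, the blind forecast that the transition state would be central does not hold: this is an early transition state.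

There remains the height of the climb. A word on convention: what follows is electronic energy at ωB97M-V/def2-TZVP on geometries from B3LYP-D3(BJ)/def2-SVP in the gas phase wherever nothing else is named, with each barrier counted from the complex of the two partners. The cost of reshaping the two molecules is unevenly shared: the electronic distortion energy of partner B at B3LYP-D3(BJ)/def2-SVP in the gas phase, 25.9 kcal/mol, is larger than that of partner A, 9.7 kcal/mol. Set against this is an electronic interaction energy of -7.3 kcal/mol between the two distorted partners at the transition state at B3LYP-D3(BJ)/def2-SVP in the gas phase. The path ends with a -74.5 kcal/mol reaction energy in electronic energy between the minima at the two ends of the path at ωB97M-V/def2-TZVP//B3LYP-D3(BJ)/def2-SVP in the gas phase. The calculation yields a barrier in electronic energy above the complex of the two partners at ωB97M-V/def2-TZVP//B3LYP-D3(BJ)/def2-SVP in the gas phase that comes to 37.5 kcal/mol. The blind forecast of 24.0 kcal/mol for the barrier in electronic energy above the complex of the two partners at ωB97M-V/def2-TZVP//B3LYP-D3(BJ)/def2-SVP in the gas phase lies 13.5 kcal/mol under the calculated value.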